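What do the drawings alone allow? The diene `C/[CH:5]=[CH:7]/[CH:4]=[CH:3]/C` carries a methyl group on each of its end carbons, C3 and C5, with C7 and C4 between them. The aldehyde `COC(=O)C[CH:8]=[O:1]` has the oxygen O1, a hydrogen and a methylene group on its carbonyl carbon C8. The ester group hangs on that methylene, with one saturated carbon between it and C8.

What must happen to these atoms? The reaction as drawn is `C/[CH:5]=[CH:7]/[CH:4]=[CH:3]/C.COC(=O)C[CH:8]=[O:1]>>COC(=O)C[C@@H:8]1[C@@H:5](C)[CH:7]=[CH:4][C@@H:3](C)[O:1]1`. Two bonds form, C5-C8 and C3-O1, and the six-membered ring of the product closes. C7-C4 rises to a double bond. C5-C7 drops to a single bond, C4-C3 drops to a single bond and C8-O1 drops to a single bond.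

Is there only one way to do this? The drawings show two. The exo path leads to `COC(=O)C[C@H:8]1[O:1][C@H:3](C)[CH:4]=[CH:7][C@@H:5]1C` and the endo path leads to `COC(=O)C[C@H:8]1[O:1][C@@H:3](C)[CH:4]=[CH:7][C@H:5]1C`. Both paths make C5-C8 and C3-O1, and the two products differ at C3 and C5, taken against C8. The fork therefore lies in the name of the path and in those two centres, and the bonds give no way of telling the paths apart.

What would one expect from the structures alone? The forecaster reasoned that the saturated carbon next to C8 would leave any overlap between the ester group and the diene weak. The forecaster pictured the ester arm close to the methyl group on C5 on the endo path. The forecaster thought that the arm would have open space on the exo path. A weak electrostatic contact in the endo geometry might help, but the forecaster judged that the cost would outweigh it. The forecaster expected that the exo transition state would lie lower, and it guessed a size for the gap.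

Unless something else is named, barriers are counted from the separated molecules and given in electronic energy, in the gas phase, at ωB97M-V/def2-TZVP//B3LYP-D3(BJ)/def2-SVP. Now the barriers. The blind forecast that the exo path would have the lower barrier does not hold: the barrier in electronic energy above the separated molecules at ωB97M-V/def2-TZVP//B3LYP-D3(BJ)/def2-SVP in the gas phase on the exo path, 24.5 kcal/mol, is higher than that on the endo path, 21.9 kcal/mol. As to the size of the gap, the blind forecast of 1.5 kcal/mol for the gap by which the exo path would lie below the other, both barriers taken in electronic energy above the separated molecules at ωB97M-V/def2-TZVP//B3LYP-D3(BJ)/def2-SVP in the gas phase, came out 4.1 kcal/mol too large.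

What can be said of the pair? The endo path is favoured over the exo path, of the paths computed. In the calculation, the barrier in electronic energy above the separated molecules at ωB97M-V/def2-TZVP//B3LYP-D3(BJ)/def2-SVP in the gas phase of the endo path lies 2.6 kcal/mol below that of the exo path.

Can the two transition states be told apart by their bonds or their charges? Two terms need fixing before that question is asked: the charges are IAO charges and the bond orders are of Wiberg's kind, in the IAO basis, at B3LYP-D3(BJ)/def2-SVP. Atom by atom and bond by bond, the two paths are about the same in the mean share of their change in bond order that the two forming bonds have made, the charge on C5, the charge on C3, the charge on C8 and the charge on O1, all at the transition state. As for the place on the path, the transition state is central in both paths.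

What of the balance between the two forming bonds at each saddle point? The exo transition state has a synchronicity of 0.89 at the exo transition state, and the endo transition state has a synchronicity of 0.84 at the endo transition state.

Is a gap already present between the products? The two ends of the paths come next: the reaction energy in electronic energy between the separate, relaxed molecules of the two sides at ωB97M-V/def2-TZVP//B3LYP-D3(BJ)/def2-SVP in the gas phase on the exo path, -28.7 kcal/mol, and that on the endo path, -29.4 kcal/mol, are about the same.

Does the order of the barriers depend on a single set of energies? The calculation has a second pair of barriers: the barrier in electronic energy above the separated molecules at B3LYP-D3(BJ)/def2-SVP in the gas phase on the exo path, 19.5 kcal/mol, is higher than that on the endo path, 17.5 kcal/mol.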